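A forecaster working from the structures alone could see which atoms are joined and which bonds change, but no energy, no length and no charge from the calculation. The step as drawn is `Fc1cc(F)cc([C:10]([CH:4]=[C:5]=[O:9])=[O:2])c1.C[C:3]#[CH:6]>>C[c:3]1[c:5](=[O:9])[cH:4][c:10](-c2cc(F)cc(F)c2)[o:2][cH:6]1`. As drawn, from left to right, this step is a [4+2] cycloaddition of an alpha-oxoketene with an alkyne to a 4H-pyran-4-one. Partner A is `[O:9]=[C:5]=[CH:4][C:10](=[O:2])c1cc(F)cc(F)c1`, which bears O2, C4, C5, O9 and C10, and partner B is `[CH:6]#[C:3]C`, which bears C3 and C6. In the drawing, O2 is the carbonyl oxygen on C10, which also carries the difluorophenyl ring. C4 links C10 to C5, the central carbon of the ketene unit, and O9 stands on C5. In partner B, C3 bears the methyl group and C6 is the terminal carbon. Two bonds form, O2-C6 and C5-C3. The drawn product has a six-membered ring.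

The forecaster reasoned that C5 should be strongly electrophilic and that O2 should be a decent nucleophilic end. It reasoned that the difluorophenyl group should drain electron density and make C5 still more electrophilic. The forecaster mistakenly expected the methyl group to help C3 bear partial positive character once bonded to C5, though forming that bond puts the positive character on the other alkyne carbon, C6. It expected a concerted but clearly asynchronous passage. For the forming bonds the forecaster guessed a short C5-C3 distance and a long O2-C6 distance. The forecaster argued that the stiffness of the triple bond should make the climb harder than for an alkene partner, and that the strong polarization of partner A should offset part of this. From this balance the forecaster guessed a height for the barrier. The forecaster concluded that one substantially formed bond and one barely begun bond should add up to a central transition state.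

Now the energies. Energies are given in electronic energy at ωB97M-V/def2-TZVP//B3LYP-D3(BJ)/def2-SVP in the gas phase, unless something else is named, and a barrier is counted from the separated molecules. Reaching the saddle point has a price on each side, and the calculation assigns 18.4 kcal/mol of electronic energy to distort partner A into its transition-state shape at B3LYP-D3(BJ)/def2-SVP in the gas phase. Next comes 11.5 kcal/mol of electronic energy to distort partner B into its transition-state shape at B3LYP-D3(BJ)/def2-SVP in the gas phase. Against these two stands an electronic interaction energy of -13.8 kcal/mol between the two distorted partners at the transition state at B3LYP-D3(BJ)/def2-SVP in the gas phase. The 18.4 kcal/mol of electronic energy to distort partner A, the 11.5 kcal/mol of electronic energy to distort partner B and the electronic interaction energy of -13.8 kcal/mol between them add up to the barrier of 16.1 kcal/mol in electronic energy above the separated molecules at B3LYP-D3(BJ)/def2-SVP in the gas phase. The reference figure for the climb is a 24.3 kcal/mol barrier in electronic energy above the separated molecules at ωB97M-V/def2-TZVP//B3LYP-D3(BJ)/def2-SVP in the gas phase. The blind forecast of 23.0 kcal/mol for the barrier in electronic energy above the separated molecules at ωB97M-V/def2-TZVP//B3LYP-D3(BJ)/def2-SVP in the gas phase came out 1.3 kcal/mol too low, which counts as a hit. From end to end, the step has a reaction energy of -55.6 kcal/mol in electronic energy between the separate, relaxed molecules of the two sides at ωB97M-V/def2-TZVP//B3LYP-D3(BJ)/def2-SVP in the gas phase.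

What does the saddle point look like? The optimised structure has a single imaginary frequency of 419i cm-1, and the path has a single stage. The carbon-oxygen contact comes first here, with an O2-C6 distance of 2.19 Å at the transition state. The forecast of 2.50 Å for O2-C6 came out 0.31 Å too long. The carbon-carbon contact has a C5-C3 distance of 2.09 Å. The forecast of 2.02 Å for C5-C3 came out 0.07 Å too short, which counts as a hit. The product end of the path has an O2-C6 distance of 1.35 Å at the product end of the path and a C5-C3 distance of 1.48 Å.

Next comes the electronic side of the encounter. By bond order is meant the Wiberg bond order in the IAO basis, by charge the IAO charge, at B3LYP-D3(BJ)/def2-SVP. Between the separate partners, the gap from the HOMO of partner B to the LUMO of partner A at B3LYP-D3(BJ)/def2-SVP, 5.1 eV, is smaller than the gap from the HOMO of partner A to the LUMO of partner B at B3LYP-D3(BJ)/def2-SVP, 8.6 eV. At the saddle point, partner B has given up 0.18 e of charge at the transition state, and partner A has taken up 0.18 e of charge at the transition state.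

How far have the bonds come? Around the closing ring the structure carries a bond order of 1.23 for C10-C4 at the transition state, a bond order of 1.43 for C4-C5 and a bond order of 1.57 for O2-C10. The ketene oxygen and the alkyne unit show a bond order of 1.94 for O9-C5 and a bond order of 2.46 for C6-C3. For the two new bonds, the bond order of O2-C6 at the transition state, 0.19, is smaller than that of C5-C3, 0.33. In terms of progress, O2-C6 stands at 17% of its change in bond order at the transition state, and C5-C3 stands at 32% of its change in bond order. On average the two forming bonds stand at 24% of their change in bond order, with a synchronicity of 0.69 at the transition state. At the transition state, C5-C3 is further along than O2-C6. The blind forecast that the transition state would be central does not hold: the saddle point is early.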